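Look first at what sits on the reacting atoms. In `[CH:5]#[N+:1][CH2-:2]` you have three heavy atoms in a row: C5 carries one hydrogen and a triple bond to N1, N1 carries the formal positive charge, and C2 is a methylene end with the formal negative charge. In `CC(C)(C)C[C:7]#[CH:6]` the triple bond joins C6, which bears only a hydrogen, to C7, which bears a methylene group with a tert-butyl group on it.

What can these two molecules do? The outer atoms of the chain, C5 and C2, can each bond to one carbon of the triple bond, and a ring closes. Which carbon goes to which end? There are two ways to pair them, and that is your fork. On path 1, `[CH:5]#[N+:1][CH2-:2].CC(C)(C)C[C:7]#[CH:6]>>CC(C)(C)C[C:7]1=[CH:6][CH:5]=[N:1][CH2:2]1`, C5-C6 forms and C2-C7 forms, giving `CC(C)(C)CC1=CC=NC1`. On path 2, `[CH:5]#[N+:1][CH2-:2].CC(C)(C)C[C:7]#[CH:6]>>CC(C)(C)C[C:7]1=[CH:6][CH2:2][N:1]=[CH:5]1`, C5-C7 forms and C2-C6 forms, giving `CC(C)(C)C[C:7]1=[CH:6][CH2:2][N:1]=[CH:5]1`. Count the atoms of the ring in either product and you reach five. The two products carry the same groups, and only the pairing tells them apart: the carbon with the tert-butyl-bearing methylene group ends up bonded to C2 on path 1 and to C5 on path 2.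

So what is open? How far has each path come at its transition state? How high is each barrier? And what tells the two transition states apart?

Take the progress of the bonds. A word on terms: by bond order is meant the Wiberg bond order in the IAO basis, by charge the IAO charge, at B3LYP-D3(BJ)/def2-SVP. Where do the saddle points stand along their paths? The transition state is early in both paths. And the two new bonds on path 1? C2-C7 and C5-C6 are about equally far along at the transition state of path 1.

Now the heights. From here on, unless the sentence names something else, read every energy as electronic energy at ωB97M-V/def2-TZVP on geometries from B3LYP-D3(BJ)/def2-SVP in the gas phase and every barrier as measured from the separated molecules. Both paths start from the same two molecules. Set them side by side and you find that the barrier in electronic energy above the separated molecules at ωB97M-V/def2-TZVP//B3LYP-D3(BJ)/def2-SVP in the gas phase on path 1, 10.4 kcal/mol, and that on path 2, 9.8 kcal/mol, are about the same. How wide is the gap? The barrier in electronic energy above the separated molecules at ωB97M-V/def2-TZVP//B3LYP-D3(BJ)/def2-SVP in the gas phase of path 2 and that of path 1 lie 0.6 kcal/mol apart, which counts as about the same. Can you name one path over the other from these barriers? Path 2 and path 1 lie too close to name a winner. And the two products? The reaction energy in electronic energy between the separate, relaxed molecules of the two sides at ωB97M-V/def2-TZVP//B3LYP-D3(BJ)/def2-SVP in the gas phase on path 1, -93.7 kcal/mol, and that on path 2, -93.8 kcal/mol, are about the same.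

Next, compare the saddle points atom by atom. The two paths are about the same in the mean share of their change in bond order that the two forming bonds have made, the charge on C5, the charge on C2 and the synchronicity, all at the transition state. What about the two carbons of the triple bond? Keep in mind who meets whom: on path 1, C6 meets C5 and C7 meets C2, while on path 2, C6 meets C2 and C7 meets C5. Path 1 shows a charge of -0.24 e on C6 at the transition state of path 1 beside a charge of -0.07 e on C7. Path 2 shows a charge of -0.28 e on C6 at the transition state of path 2 beside a charge of -0.03 e on C7.

What do the barriers look like at the level that produced the geometries? The barrier in electronic energy above the separated molecules at B3LYP-D3(BJ)/def2-SVP in the gas phase on path 1, 8.1 kcal/mol, and that on path 2, 7.7 kcal/mol, are about the same.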